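`CO[B:4](OC)[CH2:7][C:8]#[CH:2].COC[CH:1]=[O:5]`

Six atoms make up the ring in which the bonds change: B4, C7, C8, C2, C1 and O5, taken in turn around the ring, with O5 joined to B4 by a new bond. The reaction as drawn is `CO[B:4](OC)[CH2:7][C:8]#[CH:2].COC[CH:1]=[O:5]>>COC[C@@H:1]([CH:2]=[C:8]=[CH2:7])[O:5][B:4](OC)OC`. The step drawn here, read from left to right, is a propargylboration of an aldehyde, in which the far end of the triple bond takes the carbonyl carbon over a ring of six.

On the left, B4 carries two methoxy groups and the methylene carbon C7. C7 is joined to C8, and C8 is tied by a triple bond to the terminal carbon C2. The second molecule is an aldehyde: C1 bears a hydrogen, a methoxymethyl group and the doubly bound O5. On the right, C1 is a new stereocentre that holds C2, O5 and the methoxymethyl group, and B4 is bound to O5 and its two methoxy groups. The three carbons C2, C8 and C7 now form a chain of two double bonds that ends in a methylene group. Two bonds form, C2-C1 and B4-O5, and one breaks, C7-B4. In the same step, C8-C7 rises to a double bond and O5-C1 drops to a single bond.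

What follows is electronic energy at B3LYP-D3(BJ)/def2-SVP in the gas phase wherever nothing else is named, with each barrier counted from the complex of the two partners. The bond orders are of Wiberg's kind, in the IAO basis. The path runs in one stage. Where on this path does the transition state lie? The transition state lies at 51% of the stretch of the path in which the bonds change. The atoms to look at are C2 and C1, B4 and O5, and C7 and B4: at 50% of the stretch of the path in which the bonds change the electronic energy at B3LYP-D3(BJ)/def2-SVP in the gas phase is 8.6 kcal/mol above the complex of the two partners, with C2-C1 at 2.26 Å (bond order 0.25), B4-O5 at 1.59 Å (0.64), C7-B4 at 1.73 Å (0.70).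

How high is the barrier? The calculation gives a barrier of 8.6 kcal/mol in electronic energy above the complex of the two partners at B3LYP-D3(BJ)/def2-SVP in the gas phase. Right beside it stands a barrier of 11.8 kcal/mol in electronic energy above the complex of the two partners at ωB97M-V/def2-TZVP//B3LYP-D3(BJ)/def2-SVP in the gas phase.

How far have the bond changes come at the transition state? Judged by how far the bond changes have come at the transition state, 36% on average (under 40% early, over 60% late), the transition state is early; the per cent of the stretch says where it lies on the way, which is another measure.

Of the two new bonds, C2-C1 and B4-O5, which has come further at the transition state? B4-O5 is further along than C2-C1 at the transition state.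

Do the forming B4-O5 and the breaking C7-B4 change together or one after the other? Along the path C7-B4 lags behind B4-O5. B4-O5 is half changed at 43% of the stretch of the path in which the bonds change, and C7-B4 is half changed at 68% of that stretch.

Then the bond to look at is C7-B4, with C2-C1 and B4-O5 beside it: at 76% of the stretch of the path in which the bonds change the electronic energy at B3LYP-D3(BJ)/def2-SVP in the gas phase is 5.4 kcal/mol below the complex of the two partners, with C2-C1 at 1.74 Å (bond order 0.76), B4-O5 at 1.45 Å (0.91), C7-B4 at 1.98 Å (0.34). At 76% of that stretch the path is not yet at its end: the energy there lies 35.9 kcal/mol above the minimum at the product end of the path. The calculation finds a -41.3 kcal/mol reaction energy in electronic energy between the minima at the two ends of the path at B3LYP-D3(BJ)/def2-SVP in the gas phase.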